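`[N-:9]=[N+:3]=[O:2].COC(=O)[C:5]#[C:6]C(C)(C)C`

Read the two alkyne carbons with me as drawn: C5 carries a methyl ester group, C6 carries a tert-butyl group, and neither carries a hydrogen. The ester carbon, double-bonded to one oxygen and bearing a methoxy group, is the direct neighbour of C5; the central carbon of the tert-butyl group, with its three methyl groups, is the direct neighbour of C6. Here is the step, with its labels: `[N-:9]=[N+:3]=[O:2].COC(=O)[C:5]#[C:6]C(C)(C)C>>COC(=O)[c:5]1[n:9][n:3][o:2][c:6]1C(C)(C)C`. As drawn, from left to right, this step is a 1,3-dipolar cycloaddition of nitrous oxide to an alkyne. What are the two molecules on the left? One is `[N-:9]=[N+:3]=[O:2]`, a chain of three atoms with N3 in the middle, double-bonded to N9 and to O2; N3 bears the formal positive charge and N9 the formal negative one. The other is `COC(=O)[C:5]#[C:6]C(C)(C)C`, where C5 and C6 share a triple bond. And on the right? You have one molecule, `COC(=O)[c:5]1[n:9][n:3][o:2][c:6]1C(C)(C)C`, a ring of five atoms drawn with no formal charges. Which bonds are new? O2-C6 forms at the oxygen end of the chain, on the carbon with the tert-butyl group, and N9-C5 forms at the nitrogen end, on the carbon with the ester group. Which bonds are gone? None breaks as drawn.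

The geometries come from B3LYP-D3(BJ)/def2-SVP and stay the same at both levels; electronic energies in the gas phase are used throughout; reaction energies are differences between the separate, relaxed molecules of the two sides. This step's reaction energy reads -42.3 kcal/mol at B3LYP/def2-SVP and -48.9 kcal/mol at B3LYP-D3(BJ)/def2-SVP: a shift of -6.6 kcal/mol. Among the 56 steps counted for this class, the same change of level shifts the reaction energy by -5.3 kcal/mol in the median, by -6.6 kcal/mol to -4.1 kcal/mol in eight of ten; among those counted, this step lies at the lower end of that span. With a further step of this class in hand, take 5.3 kcal/mol off its reaction energy at B3LYP/def2-SVP to estimate the one at B3LYP-D3(BJ)/def2-SVP, usually to within 1.3 kcal/mol (how far the span above reaches from its median); what the margin covers is the shift's spread among the counted steps, not the error of either level. This step by the rule: -42.3 kcal/mol less 5.3 kcal/mol comes to -47.6 kcal/mol; the value computed at B3LYP-D3(BJ)/def2-SVP is -48.9 kcal/mol, a gap of 1.3 kcal/mol, inside the margin.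

How often such an estimate holds was counted on some computed cases of the class; for further cases it may hold less often.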